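We have two bonds to make between `C=C[N:6]=[N+:7]=[N-:8]` and `CS(=O)(=O)[C:4](C)=[CH2:3]`: N6 and N8, the two ends of the nitrogen chain, each have to close onto one carbon of the C3-C4 double bond. Nothing has to break outright. N6-N7 drops to a single bond, C3-C4 drops to a single bond, and the ring that closes holds five atoms: N6, N7, N8, C3 and C4.

Let us look at what each atom carries. N6 bears the vinyl group, and N8 is the terminal nitrogen. C4 carries a methyl group and the methylsulfonyl group, and C3 is a methylene end.

There are two ways to pair these ends. In one, N6-C3 forms and N8-C4 forms: this is the substituted carbon at terminal nitrogen path, drawn as `C=C[N:6]=[N+:7]=[N-:8].CS(=O)(=O)[C:4](C)=[CH2:3]>>C=C[N:6]1[N:7]=[N:8][C@@:4](C)(S(C)(=O)=O)[CH2:3]1`, and it ends in `C=C[N:6]1[CH2:3][C@:4](C)(S(C)(=O)=O)[N:8]=[N:7]1`. In the other, N6-C4 forms and N8-C3 forms: this is the substituted carbon at substituted nitrogen path, and it ends in `C=C[N:6]1[N:7]=[N:8][CH2:3][C@@:4]1(C)S(C)(=O)=O`. The two rings are built from the same atoms. C4 stands next to N8 in one ring and next to N6 in the other. The methyl and methylsulfonyl groups stay on C4 and the vinyl group stays on N6 in both products.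

A note on our measures before we go on: the bond orders are of Wiberg's kind, in the IAO basis and the charges are IAO charges, at B3LYP-D3(BJ)/def2-SVP.

Now the questions for the board. How far has each new bond come at its transition state? How high is each barrier, and which path has the smaller one? What differs between the two transition states?

We go to the two transition states, where the reacting atoms form a ring of five atoms. One optimised structure has N6-C3 at 2.13 Å and N8-C4 at 2.22 Å at the transition state of the substituted carbon at terminal nitrogen path. The other has N6-C4 at 2.14 Å and N8-C3 at 2.05 Å at the transition state of the substituted carbon at substituted nitrogen path.

Both paths leave from the same two molecules, and we can now ask about the energies. For these, the level is ωB97M-V/def2-TZVP//B3LYP-D3(BJ)/def2-SVP in the gas phase, the energies are given in electronic energy and a barrier is counted from the separated molecules, unless something else is named. From the substituted carbon at terminal nitrogen path to the substituted carbon at substituted nitrogen path the barrier in electronic energy above the separated molecules at ωB97M-V/def2-TZVP//B3LYP-D3(BJ)/def2-SVP in the gas phase goes down by 1.6 kcal/mol, from 19.0 kcal/mol to 17.4 kcal/mol. Putting the two paths side by side, the substituted carbon at substituted nitrogen path is favoured over the substituted carbon at terminal nitrogen path, of the paths computed.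

What about the closed rings themselves? For these two products, the reaction energy in electronic energy between the separate, relaxed molecules of the two sides at ωB97M-V/def2-TZVP//B3LYP-D3(BJ)/def2-SVP in the gas phase on the substituted carbon at substituted nitrogen path, -31.9 kcal/mol, is higher than that on the substituted carbon at terminal nitrogen path, -34.7 kcal/mol.

Now we take the two transition states apart, one question at a time. Where does each stand along its path? The transition state is early in both paths. How do N6-C3 and N8-C4 stand to each other? At the transition state of the substituted carbon at terminal nitrogen path, N6-C3 and N8-C4 are about equally far along.

What about the charges? Going round the ring, we begin at the nitrogen with the vinyl group, where the charge on N6 at the transition state of the substituted carbon at terminal nitrogen path, -0.15 e, and that at the transition state of the substituted carbon at substituted nitrogen path, -0.16 e, are about the same. At the terminal nitrogen, the charge on N8 at the transition state of the substituted carbon at terminal nitrogen path, -0.17 e, is more negative than that at the transition state of the substituted carbon at substituted nitrogen path, -0.14 e. The two carbons come next. One structure carries C3 with a charge of -0.23 e at the transition state of the substituted carbon at terminal nitrogen path and C4 with a charge of -0.22 e. The other carries C4 with a charge of -0.17 e at the transition state of the substituted carbon at substituted nitrogen path and C3 with a charge of -0.29 e.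

We close the board with one further pair of barriers: the barrier in electronic energy above the separated molecules at B3LYP-D3(BJ)/def2-SVP in the gas phase on the substituted carbon at substituted nitrogen path, 9.1 kcal/mol, is lower than that on the substituted carbon at terminal nitrogen path, 11.7 kcal/mol.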